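What can be said about this barrier before anything is computed for this molecule? To begin, only what the drawings hold. The reactant is `[H]/[N:3]=[C:4](/N)[C:6](C)(N)[OH:5]`, an open chain. C4 carries a double bond to N3 and an amino group. Its neighbour C6 carries a methyl group, an amino group and the hydroxyl oxygen O5. The product is `C[C:6]1(N)[NH:3][C:4]1(N)[OH:5]`, in which N3, C4 and C6 make up a three-membered ring.

Which bonds have to change to get from one drawing to the other? C6-N3 forms and closes the ring. C4-O5 forms, and C6-O5 breaks, so the hydroxyl group moves from C6 to its neighbour C4. C4-N3, drawn double in the reactant, drops to a single bond. At the transition state the reacting atoms form a ring of four atoms.

Is there a set of related reactions to lean on, and what exactly makes them related? The class is defined by the bonds that form, break and change their bond order (C6-N3 and C4-O5 form, C6-O5 breaks, and C4-N3 changes its bond order), by one reactant molecule and by the RGD1 data set, computed anew at B3LYP-D3(BJ)/def2-SVP; nothing else is shared by rule. The numbers of the class are counted over 47 of the reactions of this class from the RGD1 data set that we have computed anew, each with a path of our own that joins its two ends.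

Before a barrier is quoted, one has to know what kind of number it is. Here the level is ωB97M-V/def2-TZVP//B3LYP-D3(BJ)/def2-SVP in the gas phase and the energies are given in electronic energy, unless something else is named; a barrier is counted from the minimum at the reactant end of the path. How high do the barriers of that set lie? In the middle of the distribution stands a median barrier of the class of 63.2 kcal/mol in electronic energy above the minimum at the reactant end of the path. How wide is the spread toward the top? The upper end is marked by a 90th-percentile barrier of the class of 82.3 kcal/mol.

What does that yield for the present molecule, and how does it stand against the calculation? Here the class card's estimate of 64.5 kcal/mol for the barrier in electronic energy above the minimum at the reactant end of the path at ωB97M-V/def2-TZVP//B3LYP-D3(BJ)/def2-SVP in the gas phase, made without this reaction, came out 7.5 kcal/mol too high. How well does this way of estimating do over the whole set? The test of it gives a mean absolute error of 12.3 kcal/mol for the card's own estimate of the barrier in electronic energy (the median of the other members), each member left out in turn.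

Now the molecule's own energies. For the climb to the saddle point the calculation finds a barrier of 57.0 kcal/mol in electronic energy above the minimum at the reactant end of the path at ωB97M-V/def2-TZVP//B3LYP-D3(BJ)/def2-SVP in the gas phase. Where does the product lie relative to the open chain? The two ends of the path are separated by a reaction energy of 21.1 kcal/mol in electronic energy between the minima at the two ends of the path at ωB97M-V/def2-TZVP//B3LYP-D3(BJ)/def2-SVP in the gas phase. The corresponding number of the set is a median reaction energy of the class of 21.1 kcal/mol in electronic energy.

The same question can be put to the geometry: how long are the three changing bonds at the saddle point? The optimised structure has lengths of 2.43 Å for C6-N3 and 1.68 Å for C4-O5 and 2.23 Å for C6-O5 at the transition state. For the ring-closing bond, the class card's estimate of 2.18 Å for C6-N3 at the transition state, made without this reaction, came out 0.25 Å too short. For the bond that takes up the oxygen, the class card's estimate of 1.72 Å for C4-O5 at the transition state, made without this reaction, came out 0.04 Å too long. For the bond that gives it up, the class card's estimate of 2.17 Å for C6-O5 at the transition state, made without this reaction, came out 0.06 Å too short.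

Lengths alone do not say how far a bond has changed, and a measure must be named for that: the bond orders are of Wiberg's kind, in the IAO basis, at B3LYP-D3(BJ)/def2-SVP. Which of the two new bonds has come further by that measure? By it, C4-O5 is further along than C6-N3 at the transition state. How does the breaking bond stand against the oxygen's new bond? The bond orders say that C6-O5 is further along than C4-O5 at the transition state.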